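I start with the ring: at the saddle point of `Clc1ccccc1[N:6]=[N+:7]=[N-:2].C/[CH:3]=[CH:9]/C=O>>C[C@H:3]1[N:2]=[N:7][N:6](c2ccccc2Cl)[C@@H:9]1C=O`, the reacting atoms N6, N7, N2, C3 and C9 form a ring of five atoms. As drawn, from left to right, this step is a 1,3-dipolar cycloaddition of an azide to an alkene.

I walk along the azide chain. N6 carries the benzene ring with its chlorine, N7 stands in the middle, and N2 is the end atom. Now the alkene. C9 carries the carbonyl group and C3 carries the methyl group. I pair the ends. N6-C9 forms. N2-C3 forms. These two new bonds close the ring of the product, `C[C@H:3]1[N:2]=[N:7][N:6](c2ccccc2Cl)[C@@H:9]1C=O`. C9-C3 drops to a single bond. N6-N7 drops to a single bond. In the drawn product, N2 and N7 are joined by a double bond. The saddle point is s-trans at the carbonyl group on C9.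

I fix the structures next. The saddle point and the minima on both sides were optimised at B3LYP-D3(BJ)/def2-SVP in the gas phase. Every other level here is a single point on those structures.

Two questions are open. How far does the barrier shift from one level to another? What height does each level give for this saddle point?

I settle the convention for the energies: unless something else is named, barriers are counted from the separated molecules and given in electronic energy, in the gas phase, at B3LYP-D3(BJ)/def2-SVP.

I take the shifts now. The two levels with the basis set of the geometry's level come first, then the level with another basis set. I begin with this one: going from B3LYP-D3(BJ)/def2-SVP to B3LYP/def2-SVP//B3LYP-D3(BJ)/def2-SVP, in electronic energy in the gas phase, raises the barrier, counted from the separated molecules, by 9.2 kcal/mol. Next in line, going from B3LYP-D3(BJ)/def2-SVP to ωB97X-D/def2-SVP//B3LYP-D3(BJ)/def2-SVP, in electronic energy in the gas phase, raises the barrier, counted from the separated molecules, by 4.2 kcal/mol. The other basis set comes in here: going from B3LYP-D3(BJ)/def2-SVP to PBE0-D3(BJ)/def2-TZVP//B3LYP-D3(BJ)/def2-SVP, in electronic energy in the gas phase, raises the barrier, counted from the separated molecules, by 2.9 kcal/mol.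

Now the heights themselves, in the same sequence. My starting point is a barrier of 12.4 kcal/mol at B3LYP-D3(BJ)/def2-SVP in the gas phase, in electronic energy, above the separated molecules. Then I write down a barrier of 21.6 kcal/mol at B3LYP/def2-SVP//B3LYP-D3(BJ)/def2-SVP in the gas phase, in electronic energy, above the separated molecules. The next entry is a barrier of 16.6 kcal/mol at ωB97X-D/def2-SVP//B3LYP-D3(BJ)/def2-SVP in the gas phase, in electronic energy, above the separated molecules. I close this list with a barrier of 15.3 kcal/mol at PBE0-D3(BJ)/def2-TZVP//B3LYP-D3(BJ)/def2-SVP in the gas phase, in electronic energy, above the separated molecules.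

What about the product end of the step? I keep the sequence of levels. I begin with a reaction energy of -22.4 kcal/mol at B3LYP-D3(BJ)/def2-SVP in the gas phase, in electronic energy, between the separate, relaxed molecules of the two sides. Then I note a reaction energy of -13.7 kcal/mol at B3LYP/def2-SVP//B3LYP-D3(BJ)/def2-SVP in the gas phase, in electronic energy, between the separate, relaxed molecules of the two sides. The next entry is a reaction energy of -30.0 kcal/mol at ωB97X-D/def2-SVP//B3LYP-D3(BJ)/def2-SVP in the gas phase, in electronic energy, between the separate, relaxed molecules of the two sides. The final entry is a reaction energy of -25.1 kcal/mol at PBE0-D3(BJ)/def2-TZVP//B3LYP-D3(BJ)/def2-SVP in the gas phase, in electronic energy, between the separate, relaxed molecules of the two sides.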